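Seen with no calculation at hand, the drawing `C[C@:3]12[CH:11]=[CH:1][C@H:6]([O:4][C:2]1=O)[CH:5]=[C:8]2CO>>C[c:3]1[cH:11][cH:1][cH:6][cH:5][c:8]1CO.O=[C:2]=[O:4]` invites one thought at once. The forecaster pictured a bicyclic lactone that would expel carbon dioxide in one fragmentation, leaving a six-membered carbocycle that would become a benzene ring. The step drawn here, read from left to right, is a retro-Diels-Alder loss of carbon dioxide from the bicyclic adduct of a 2-pyrone and an alkyne.

The drawing can be read atom by atom. The six-membered ring runs through C3, C11, C1, C6, C5 and C8, with double bonds drawn at C11-C1 and C8-C5. A bridge of two atoms, the carbonyl carbon C2 and the ester oxygen O4, links C3 to C6. C3 carries the methyl group, C6 carries a hydrogen, and C8 carries the hydroxymethyl group. The two bonds that must break are C3-C2 and C6-O4, and both belong to the bridge.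

The forecaster reasoned that the loss of a very stable small molecule and the gain of a benzene ring would make the step strongly exergonic. It reasoned that the transition state should therefore come early. The forecaster assumed that extrusions from bicyclic lactones would need moderate heating, and it guessed a free energy barrier to suit. The forecaster judged C6-O4 to be the weaker and more polarizable of the two bonds. The forecaster expected C6-O4 to be stretched more than C3-C2 at the transition state.

The geometry of the saddle point is the place to begin, and the carbon-carbon bond of the bridge is the natural entry. The calculation gives a C3-C2 distance of 1.56 Å at the reactant end of the path and a C3-C2 distance of 1.77 Å at the transition state. The forecast of 2.02 Å for C3-C2 is 0.25 Å longer than the calculated value.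

The carbon-oxygen bond of the bridge comes up next. Its stretch runs from a C6-O4 distance of 1.47 Å at the reactant end of the path to a C6-O4 distance of 1.92 Å at the transition state. The forecast of 2.12 Å for C6-O4 is 0.20 Å longer than the calculated value.

Lengths alone leave open how the electrons are distributed and how far each bond has travelled, so two further measures are needed. The charges are IAO charges and the bond orders are of Wiberg's kind, in the IAO basis, at B3LYP-D3(BJ)/def2-SVP. The atoms of the leaving fragment can be taken up in turn. The oxygen of the bridge has a charge of -0.33 e on O4 at the reactant end of the path and a charge of -0.40 e on O4 at the transition state. Its carbonyl neighbour has a charge of 0.51 e on C2 at the reactant end of the path and a charge of 0.51 e on C2 at the transition state.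

The bonds come next, starting with the two that break. The optimised saddle point has C3-C2 with a bond order of 0.64 and C6-O4 with a bond order of 0.45. Around the ring the same structure shows C3-C11 with a bond order of 1.08, C3-C8 with a bond order of 1.06 and C1-C6 with a bond order of 1.16. The ring also holds C6-C5 with a bond order of 1.17, C11-C1 with a bond order of 1.73 and C8-C5 with a bond order of 1.67. Within the leaving fragment the structure has O4-C2 with a bond order of 1.41.

How far have the two breaking bonds come? C3-C2 has made 28% of its change in bond order, and C6-O4 has made 49% of its change in bond order. On average the two breaking bonds stand at 39% of their change in bond order, and the calculation assigns a synchronicity of 0.73 at the transition state. At the transition state, C3-C2 is less advanced than C6-O4. The blind forecast that the transition state would be early holds: this is an early transition state. Along the path the bonds change in one stage.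

The energies remain to be placed. Energies are given in free energy (harmonic, 1 M) at ωB97M-V/def2-TZVP//B3LYP-D3(BJ)/def2-SVP in the gas phase, unless something else is named, and a barrier is counted from the minimum at the reactant end of the path. Across the whole step the calculation arrives at a reaction energy in free energy (harmonic, 1 M) between the minima at the two ends of the path at ωB97M-V/def2-TZVP//B3LYP-D3(BJ)/def2-SVP in the gas phase that comes to -51.4 kcal/mol. Two checks on the surroundings of the molecule stand beside that figure. Going from the gas phase to the SMD (solvation model based on density) continuum model of acetonitrile at B3LYP-D3(BJ)/def2-SVP, in electronic energy, lowers the barrier, counted from the reactant at its lowest located minimum, by 1.1 kcal/mol. Going from the gas phase to the SMD (solvation model based on density) continuum model of toluene at B3LYP-D3(BJ)/def2-SVP, in electronic energy, moves the barrier, counted from the reactant at its lowest located minimum, by 0.6 kcal/mol, which counts as about the same.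

The height of the barrier across the methods closes the account. Keeping the structures of the saddle point and of the minima on both sides as B3LYP-D3(BJ)/def2-SVP gave them, the barrier in free energy (harmonic, 1 M) above the minimum at the reactant end of the path in the gas phase is 11.6 kcal/mol at B3LYP-D3(BJ)/def2-SVP, 11.4 kcal/mol at B3LYP/6-31G(d), 15.2 kcal/mol at PBE0-D3(BJ)/def2-SVP, 16.8 kcal/mol at ωB97X-D/def2-SVP and 16.5 kcal/mol at ωB97M-V/def2-TZVP. The blind forecast of 27.0 kcal/mol for the barrier in free energy (harmonic, 1 M) above the minimum at the reactant end of the path at ωB97M-V/def2-TZVP//B3LYP-D3(BJ)/def2-SVP in the gas phase lies 10.5 kcal/mol over the calculated value.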